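At the reactant end of the path, before any bond has started to change, one molecule stands on the left of this scheme: `CC(C)(C)O[CH2:7][C:3](=O)[N:9]=[N+:2]=[N-:6]>>CC(C)(C)O[CH2:7][N:9]=[C:3]=O.[N:2]#[N:6]`. The step drawn here, read from left to right, is a Curtius rearrangement.

Read the left side from its tert-butyl end. Three methyl groups sit on a quaternary carbon, that carbon is joined to an ether oxygen, and the oxygen is joined to the methylene carbon C7. C7 carries two hydrogens and is bonded to the carbonyl carbon C3. C3 holds its doubly bonded oxygen, and its remaining bond goes to the azide nitrogen N9. From N9 the azide chain runs on to N2, which carries the formal positive charge, and ends at N6, which carries the formal negative charge. The reactant `CC(C)(C)OCC(=O)N=[N+]=[N-]` is tert-butoxyacetyl azide, an acyl azide.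

The right side shows two molecules: the isocyanate `CC(C)(C)O[CH2:7][N:9]=[C:3]=O`, tert-butoxymethyl isocyanate, and dinitrogen, `[N:2]#[N:6]`. Comparing the labelled atoms on the two sides gives the changes. Two bonds break: C7-C3 breaks, which takes the methylene carbon off the carbonyl carbon, and N9-N2 breaks, which cuts the azide chain in two. One bond forms: C7-N9 is the new bond, and it puts the methylene carbon on the nitrogen that was bonded to C3. C3-N9 rises to a double bond, and C3 becomes the central carbon of the isocyanate, standing between N9 and its oxygen. N2 and N6 leave as dinitrogen, their double bond as drawn in the azide becoming a triple bond. All of these changes belong to the same step.

Now the groups at the reacting atoms. The group that travels from C3 to N9 is attached through the methylene carbon C7. C7 bears the ether oxygen directly, and the tert-butyl group sits on the other side of that oxygen. The two hydrogens on C7 stay in place, and the oxygen on C3 stays in place. The ether oxygen and the tert-butyl group come through the step with their bonds as drawn.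

Counted from the minimum at the reactant end of the path, the energies are electronic, at B3LYP-D3(BJ)/def2-SVP in the gas phase; how far a bond has come is measured by the share made of its change in Wiberg bond order from end to end of the path. The barrier comes to 35.0 kcal/mol, the reaction energy to -50.3 kcal/mol. The saddle point has C7-N9 at 2.25 Å (bond order 0.12), C7-C3 at 1.64 Å (bond order 0.73) and N9-N2 at 1.74 Å (bond order 0.53). The 165 steps of its class, computed alike, have a median of 35% for how far the three forming and breaking bonds have come at the saddle point, and eight of ten lie between 33% and 36%; here it is 33% on the mean: this step lies at the lower edge of that span, within a point of its end. Up to a reaction energy of -47.7 kcal/mol, their median, these steps make up the more downhill half, with saddle points at a median of 35%; the other half at 35%: within a point of each other: in this class the two halves do not part; this step is of the more downhill half. Three classes, computed alike and ordered by their median reaction energies, each with that median and, behind it, the median of how far the bonds have come at its saddle points: this step's own class, 165 steps: -47.7 kcal/mol, 35%; 37 steps of the kind a transfer of two hydrogens from formic acid to an imine, drawn as one step: -17.3 kcal/mol, 50%; 74 steps of the kind a loss of dinitrogen from a 2,5-disubstituted tetrazole to a nitrile imine: +20.4 kcal/mol, 68%. Eight of ten or more of the steps of this step's class keep within 2 points of its median; allow for as much on a next step of the class. With the geometries unchanged, a better level, ωB97M-V/def2-TZVP, gives this step a barrier of 28.9 kcal/mol and a reaction energy of -58.8 kcal/mol. At ωB97M-V/def2-TZVP the median reaction energy for this step's class would be about -56 kcal/mol in place of -47.7 kcal/mol.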